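What sits on the reacting atoms in `C[C:6](=O)[O:9]/[CH:5]=[N:8]/c1ccc(F)cc1>>C[C:6](=O)[N:8](c1ccc(F)cc1)[CH:5]=[O:9]`? An acetyl group is attached to O9 through its carbonyl carbon C6, and a para-fluorophenyl ring stands on N8. C5, which carries one hydrogen, lies between O9 and N8.

The step drawn here, read from left to right, is a Mumm rearrangement.

What is the molecule on the left? In `C[C:6](=O)[O:9]/[CH:5]=[N:8]/c1ccc(F)cc1`, O9 bridges C6 and C5 through two single bonds, and C5 is doubly bonded to N8. Its nitrogen carries no acyl group, and its C5 has no carbonyl oxygen.

What is the molecule on the right? In `C[C:6](=O)[N:8]([CH:5]=[O:9])c1ccc(F)cc1`, N8 carries two acyl groups: the acetyl group through C6 and a formyl group through C5. O9 is now the carbonyl oxygen of that formyl group, and it has no bond to C6.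

Which bonds are new, and which are gone? N8-C6 is the new bond, and O9-C6 is lost. C5-O9 rises to a double bond. C5-N8 drops to a single bond.

How many molecules stand on each side? One stands on the left and one on the right, and both are made of the same atoms.

Everything here is at B3LYP-D3(BJ)/def2-SVP in the gas phase, the geometries and harmonic frequencies too; the two reaction energies told here are taken between the reactant and the product, each at its lowest located minimum, as the product side's energy less the reactant side's; throughout this class one molecule becomes another; 298.15 K, every species an ideal gas at 1 atm.

This step has an electronic reaction energy of -13.7 kcal/mol; in free energy it stands at -13.1 kcal/mol: a correction of +0.6 kcal/mol.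

The entropy term alone comes to +0.3 kcal/mol: as many molecules leave as entered, and what changes is mostly vibration; the remaining +0.3 kcal/mol of the correction comes from zero-point energy and thermal enthalpy.

Over all 14,077 computed steps in which one molecule becomes another, whatever their class, none larger than 26 non-hydrogen atoms, around a median of 0.0 kcal/mol, four in five of the corrections lie from -1.7 kcal/mol to +2.8 kcal/mol; without a class to go by, the estimate is the electronic reaction energy itself, give or take 2.8 kcal/mol.

The 147 steps counted for this class have their median correction at +1.7 kcal/mol, and four in five of the corrections lie between +1.0 kcal/mol and +2.3 kcal/mol; this step lies under that range.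

The finer rule puts the reaction energy in free energy of a further step of the class at its electronic reaction energy plus 1.7 kcal/mol, margin 0.7 kcal/mol, that range's farthest reach from its median; it is the correction's spread that the margin measures: how accurate the reaction energy is at this level is another matter.

This step by the coarser rule: -13.7 kcal/mol unchanged, against -13.1 kcal/mol from the calculation, a gap of 0.6 kcal/mol, inside that rule's margin of 2.8 kcal/mol.

With the class known, -13.7 kcal/mol plus 1.7 kcal/mol comes to -12.0 kcal/mol, which leaves 1.1 kcal/mol to the computed -13.1 kcal/mol, outside the class's margin of 0.7 kcal/mol; here the coarser rule comes nearer.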